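`CCC[CH2:2][CH2:3][Se@:6](C)=[O:8]`

Three bonds are at stake in this step, H2-O8, H2-C2 and C3-Se6, and the drawing says which way each goes: `CCC[CH2:2][CH2:3][Se@:6](C)=[O:8]>>CCC[CH:2]=[CH2:3].C[Se:6][OH:8]`.

The step drawn here, read from left to right, is a selenoxide syn elimination.

What is the reactant? It is a selenoxide with an unbranched chain of five carbons and a methyl group on Se6, which also carries O8 and is drawn as a stereocentre. C3 is the end carbon of the chain, bonded to Se6. C2 is its neighbour, bears H2 and carries a propyl group.

What changes? H2 passes from C2 to O8: H2-O8 forms and H2-C2 breaks. C3-Se6 breaks in the same step, C2-C3 rises to a double bond, and Se6-O8 drops to a single bond.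

What comes out? Two molecules: an alkene, with C3 as its terminal methylene, and methaneselenenic acid, in which Se6 bears the methyl group and O8, and O8 bears the former H2.

The barriers told here are electronic energies, all at B3LYP-D3(BJ)/def2-SVP; each barrier stands above the reactant at its lowest located minimum; a solvent model enters by single points alone, on the geometries optimised in the gas phase.

This step has a barrier of 19.6 kcal/mol in the gas phase and one of 22.6 kcal/mol in a conductor-like polarizable continuum model of acetonitrile; that makes a shift of +3.0 kcal/mol.

Across the 134 steps counted in this class, the shifts centre on a median of +2.1 kcal/mol, with eight of ten inside +0.8 kcal/mol to +3.0 kcal/mol; this step, itself counted, lies at the upper edge of that span.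

Turning to a further step of this class, add 2.1 kcal/mol to its barrier in the gas phase to estimate the one in the conductor-like model of acetonitrile, plus or minus 1.3 kcal/mol (so far does the span reach from its median); that margin is on the change of medium alone; the margin of this class is larger than half of its median shift (1.3 kcal/mol against 2.1 kcal/mol): in eight of ten counted steps the barrier shifts the same way, by +0.8 kcal/mol at one end and +3.0 kcal/mol at the other.

For the step at hand, 19.6 kcal/mol plus 2.1 kcal/mol gives 21.7 kcal/mol; in the conductor-like model of acetonitrile the calculation finds 22.6 kcal/mol; the gap, 0.9 kcal/mol, lies inside the margin; had nothing been added, 3.0 kcal/mol would lie between the two.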